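`Br[c:6]1[n:2][n:9][cH:4][n:10][n:5]1.CO[C:11]#[CH:3]>>CO[C:11]1=[CH:3][C@:6]2(Br)[N:2]=[N:9][C@H:4]1[N:10]=[N:5]2`

`OC[c:6]1[n:2][n:9][cH:4][n:10][n:5]1.CO[C:11]#[CH:3]>>CO[C:11]1=[CH:3][C@:6]2(CO)[N:2]=[N:9][C@H:4]1[N:10]=[N:5]2`

The pair shown is made of two reactions of a single class: each time, from left to right as drawn, a Diels-Alder reaction of an azine with an alkyne.

In the bromo member and the hydroxymethyl member alike, the left-hand side pairs the same alkyne with a six-membered ring of four nitrogen atoms and two carbon atoms. The ring carbons are C6 and C4, and C4 carries hydrogen. The alkyne carbons are C11, which carries a methoxy group, and C3, which carries hydrogen. Each right-hand side is a single molecule in which C6 and C4 are linked through N2 and N9, through N5 and N10, and through C3 and C11. The right-hand side has two bonds that the left-hand side does not have: C6-C3 forms, and C4-C11 forms. No bond breaks as drawn, so no pair of atoms loses its link. C3-C11, a triple bond on the left, is a double bond on the right. C6-N2, C6-N5, N9-C4 and N10-C4 each drop to a single bond, while N2-N9 and N5-N10 each rise to a double bond. The one group changed is the substituent on C6: a bromine atom in the bromo member, and a hydroxymethyl group, joined through its carbon, in the hydroxymethyl member. On both sides of each reaction this group stands directly on C6, an atom whose bonds change.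

One definition serves both members: right-hand side less left-hand side, taken between the separate, relaxed molecules of the two sides; the level B3LYP-D3(BJ)/def2-SVP and the gas phase are common to the four reaction energies; reaction energies are ranked with their signs, the more negative being the lower, and not ranked at 1.0 kcal/mol or less apart; structures are not part of the comparison: reactants and products are those of B3LYP-D3(BJ)/def2-SVP, and so are the harmonic frequencies; a molecule's zero-point-corrected energy takes in, beside the electronic energy, the energy that its harmonic vibrations keep at absolute zero.

In electronic energy the reaction energy of the bromo member is -48.3 kcal/mol and that of the hydroxymethyl member -49.5 kcal/mol; the two differ by 1.2 kcal/mol, with the hydroxymethyl member the lower.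

In the zero-point-corrected energy the bromo member shows a reaction energy of -44.8 kcal/mol, the hydroxymethyl member one of -45.6 kcal/mol: a difference of 0.8 kcal/mol, too close to call.

Subtracting the bromo member's reaction energy from the hydroxymethyl member's gives the energy of a formal exchange: the hydroxymethyl member's reaction forwards, the bromo member's backwards.

The step from electronic energy to the zero-point-corrected energy changes the reaction energy of the bromo member by +3.5 kcal/mol and that of the hydroxymethyl member by +3.9 kcal/mol; the difference reads -1.2 kcal/mol in electronic energy and -0.8 kcal/mol in the zero-point-corrected energy and so changes by 0.4 kcal/mol.

In this class, where 100 pairs of 84 reactions are counted, 0.3 kcal/mol is the median size of a difference's change, 3.5 kcal/mol that of a reaction energy's shift; in eight pairs out of ten the change is 0.5 kcal/mol or less; ranking is possible in electronic energy for 82 pairs: in the zero-point-corrected energy the ranking comes out the same in 75, opposite in none, too close to call in 7; this pair was itself counted for the class.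

For one more pair from the class, no correction is applied: the difference in electronic energy is taken over in the zero-point-corrected energy, and eight times out of ten that misses by 0.5 kcal/mol or less; in 75 of the 82 ranked pairs the lower member stays the same; one reaction energy alone shifts by 3.5 kcal/mol in the median, at least double the 0.3 kcal/mol of a difference; whether the harmonic treatment is right in itself, these counts do not say.

For this pair the rule is off by 0.4 kcal/mol, a miss within the 0.5 kcal/mol that covers eight pairs in ten; in electronic energy the lower reaction energy belongs to the hydroxymethyl member; in the zero-point-corrected energy the call is too close.

How often such an estimate holds was counted on some computed cases of the class; for further cases it may hold less often.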